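In `CS[C:4]([N-:8][N+:5]#[C:9]C)=[O:1]>>CS[c:4]1[n:8][n:5][c:9](C)[o:1]1`, C9-O1 forms and no bond is drawn as breaking; C4-O1 drops to a single bond, N8-C4 rises to a double bond, and C9-N5 goes from a triple bond as drawn to a double bond. The reactant is an open chain, neutral overall, with two formal charges on neighbouring nitrogens: N5 is positive and N8 negative. N5 is the atom triply bonded to C9, and C9 bears a methyl group. N8 is joined to C4, a carbonyl carbon with O1 as its oxygen, and C4 bears a methylthio group through sulfur. The chain runs O1, C4, N8, N5, C9, with O1 and C9 at its two ends. The product is a neutral five-membered ring with one oxygen and two nitrogens in it. In that ring O1 is bonded to both C4 and C9, and the formal charges are gone.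

As drawn, this reaction is a ring closure of an N-acyl nitrile imine to a 1,3,4-oxadiazole; a card (a summary in numbers, counted over reactions of one class) of that class is counted over 36 such reactions that we have computed ourselves; these reactions all start from a nitrile imine with a carbon-bound group on the nitrile carbon and an acyl, methoxycarbonyl, dimethylcarbamoyl or (methylthio)carbonyl group on the end nitrogen. The setting: electronic energy, ωB97M-V/def2-TZVP//B3LYP-D3(BJ)/def2-SVP, the gas phase; a barrier is measured from the minimum at the reactant end of the path. Eight of ten barriers of the card lie between 4.8 kcal/mol and 5.7 kcal/mol; the median is 5.1 kcal/mol. How far the median of the others carries as an estimate, the members show: left out in turn and given it, they are missed by 0.4 kcal/mol on the mean; for 100% of them it lies within two kcal/mol. Left out in its turn, this reaction is given 5.1 kcal/mol. For this reaction the calculation gives a barrier of 5.2 kcal/mol. Of the card's barriers eight in ten fill a range, and this one lies inside it. At 0.1 kcal/mol too low, the estimate's miss is smaller than the card's mean error of 0.4 kcal/mol. At the saddle point, C9-O1 spans 2.28 Å to 2.31 Å over the card's middle eight tenths, is estimated at 2.30 Å and calculated at 2.27 Å.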